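Which bonds have to be made and which broken, named by atom label, on the way across `O=c1o[cH:9][cH:3][cH:6][c:5]1F.COc1ccc([C:2]#[CH:8])cc1>>COc1ccc([C:2]2=[CH:8][C@H:9]3OC(=O)[C@:5]2(F)[CH:6]=[CH:3]3)cc1`?

The step drawn here, read from left to right, is a Diels-Alder reaction of a 2-pyrone with an alkyne.

Two new bonds have to be made: C5-C2 and C9-C8. The drawing shows no bond that is lost outright. Four bonds stay in place and change their order. C6-C3 rises to a double bond, C5-C6 drops to a single bond, and C3-C9 drops to a single bond. C2-C8, a triple bond on the left, is a double bond on the right.

What are the two molecules? The pyrone is a six-membered ring of five carbons and one oxygen. Its ring oxygen links C9 to a carbonyl carbon, and that carbonyl carbon links to C5. C9, C3, C6 and C5 run in a row around the rest of the ring, with double bonds drawn at C5-C6 and C3-C9. The alkyne is terminal, and a methoxy group sits para to the triple bond on its phenyl ring.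

What sits at the reacting atoms? On the pyrone, C5 carries the fluorine and the carbonyl carbon, while C9 carries a hydrogen and the ring oxygen. On the alkyne, C2 carries the aryl group and C8 carries a hydrogen. The new bonds therefore join the fluorine-bearing carbon to the aryl-bearing carbon, and the oxygen-bearing carbon to the hydrogen-bearing alkyne carbon.

What is new in the product? A six-membered carbon ring closes through C5, C2, C8, C9, C3 and C6, and the cyclic ester link now bridges C5 and C9. C5 bears fluorine, the carbonyl carbon, C2 and C6. C9 bears hydrogen, the oxygen, C8 and C3.

Both barriers are electronic energies in the gas phase, counted from the separated molecules, on geometries from B3LYP-D3(BJ)/def2-SVP. From B3LYP-D3(BJ)/def2-SVP to ωB97M-V/def2-TZVP this step's barrier goes from 13.7 kcal/mol to 20.7 kcal/mol: by +7.0 kcal/mol. That move has a median of +4.7 kcal/mol in its class (163 steps computed alike) and runs from +4.0 kcal/mol to +7.1 kcal/mol in eight of ten: this step lies inside that span. Add the class's median to a barrier at B3LYP-D3(BJ)/def2-SVP: in eight of ten or more of these steps the sum lay within 2.4 kcal/mol of the barrier at ωB97M-V/def2-TZVP; on a next step of the class allow for as much. For this step too the sum came within the allowance: 18.4 kcal/mol, 2.3 kcal/mol from its barrier at ωB97M-V/def2-TZVP; with nothing added the two barriers lie 7.0 kcal/mol apart; this step is one of the 163 steps counted.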